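In `CCC/C(C)=[C:2]1\[CH2:1][C:9](=O)[O:7]1>>CCCC(C)=[C:2]=[CH2:1].O=[C:9]=[O:7]`, a methyl group and a propyl chain sit on the alkene carbon next to C2, C1 is a methylene with two hydrogens, and C9 carries a carbonyl oxygen.

The step drawn here, read from left to right, is a loss of carbon dioxide from a 4-alkylidene beta-lactone to an allene.

C2 is a ring carbon and holds the double bond to that substituted alkene carbon. O7 is the ring oxygen, joined by single bonds to C2 and C9. The ring has four members: C1, C2, O7 and C9. Two bonds break, C1-C9 and O7-C2, and the ring comes apart into two molecules. C1-C2 rises to a double bond, which gives C2 two double bonds, one on each side, and makes C1 the methylene end of the allene. C9-O7 rises to a double bond, and C9 now bears two double bonds to oxygen in carbon dioxide.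

Electronic energies in the gas phase, barriers from the reactant at its lowest located minimum; both levels on geometries from B3LYP-D3(BJ)/def2-SVP. The barrier of this step: 45.1 kcal/mol at B3LYP-D3(BJ)/def2-SVP; 48.6 kcal/mol at ωB97M-V/def2-TZVP; the move, +3.5 kcal/mol. In its class the 62 steps computed alike have a median move of +3.9 kcal/mol; between +3.3 kcal/mol and +4.5 kcal/mol fall eight of ten moves: this step lies inside that span. The ωB97M-V/def2-TZVP barrier of a next step computed alike is estimated from its B3LYP-D3(BJ)/def2-SVP barrier by adding the class's median, and 0.6 kcal/mol is the allowance: no fewer than eight of ten counted steps lay within the allowance. Taken as it is, this step's barrier at B3LYP-D3(BJ)/def2-SVP misses the one at ωB97M-V/def2-TZVP by 3.5 kcal/mol; the sum with the median is 49.0 kcal/mol, 0.4 kcal/mol the distance left: within the allowance. This step is itself among the 62 steps counted.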